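`N#Cc1cccc([C@H:11]2[CH2:8][C@@H:2]3[CH:5]=[CH:1][C@H:6]2[CH:4]=[CH:9]3)c1>>N#Cc1cccc([CH:11]=[CH2:8])c1.[cH:2]1[cH:5][cH:1][cH:6][cH:4][cH:9]1`

`O=C(C(F)(F)F)[C@@H:11]1[CH2:8][C@@H:2]2[CH:5]=[CH:1][C@H:6]1[CH:4]=[CH:9]2>>O=C(C(F)(F)F)[CH:11]=[CH2:8].[cH:2]1[cH:5][cH:1][cH:6][cH:4][cH:9]1`

The pair shown is made of two reactions of a single class: each time, from left to right as drawn, a retro-Diels-Alder loss of an alkene from a bicyclooctadiene to an arene.

In both the 3-cyanophenyl member and the trifluoroacetyl member, one bicyclooctadiene stands on the left-hand side, and two separate molecules stand on the right-hand side: benzene and an alkene that carries the group. On the left-hand side, the bridgehead carbons C2 and C6 are joined by three bridges: one through C5 and C1, one through C4 and C9, and one through C8 and C11. C2-C8 and C6-C11 are lost, and these are the two bonds that break. No pair of atoms that is unbonded on the left-hand side is bonded on the right-hand side. C11-C8 rises to a double bond, and C8 becomes the methylene end of the alkene. C5-C1 and C4-C9, drawn double on the left-hand side, and C2-C5, C2-C9, C1-C6 and C6-C4, drawn single there, are all bonds of the benzene ring on the right-hand side.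

The one group that is changed stands on C11, an atom whose bonds change, and it is attached there on both sides. In the 3-cyanophenyl member, a carbon of the aryl ring is bonded to C11, and the cyano group stands meta to that carbon. In the trifluoroacetyl member, the carbonyl carbon is bonded to C11, and it carries the trifluoromethyl group.

Only the level changes; the reaction energies stay electronic and in the gas phase; two reaction energies within 1.0 kcal/mol of each other are too close to call; otherwise the more negative one is named as the lower; one definition serves both members: right-hand side less left-hand side, taken between the separate, relaxed molecules of the two sides; structures are not part of the comparison: reactants and products are those optimised at B3LYP-D3(BJ)/def2-SVP for both levels.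

The 3-cyanophenyl member has a reaction energy of -8.0 kcal/mol at B3LYP-D3(BJ)/def2-SVP, the trifluoroacetyl member one of -5.1 kcal/mol: a difference of 2.9 kcal/mol, and the 3-cyanophenyl member lies lower.

The 3-cyanophenyl member's reaction energy at B3LYP-D3(BJ)/def2-TZVP amounts to -13.8 kcal/mol, the trifluoroacetyl member's to -12.2 kcal/mol, so that the 3-cyanophenyl member lies 1.6 kcal/mol lower.

Subtracting the 3-cyanophenyl member's reaction energy from the trifluoroacetyl member's gives the energy of a formal exchange: the trifluoroacetyl member's reaction forwards, the 3-cyanophenyl member's backwards.

The shifts from B3LYP-D3(BJ)/def2-SVP to B3LYP-D3(BJ)/def2-TZVP are -5.8 kcal/mol (the 3-cyanophenyl member) and -7.1 kcal/mol (the trifluoroacetyl member): the difference goes from +2.9 kcal/mol to +1.6 kcal/mol, a change of 1.3 kcal/mol.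

For 130 counted pairs from 110 reactions of the class, the median sizes are 6.1 kcal/mol for the shift of a reaction energy and 0.3 kcal/mol for the change of a difference; in eight pairs out of ten the change stays at 0.8 kcal/mol or less; of 70 pairs with a lower member at B3LYP-D3(BJ)/def2-SVP, that member is still the lower at B3LYP-D3(BJ)/def2-TZVP in 58, the other one in none, and the call is too close in 12; this pair is one of the pairs counted for the class.

Given a further pair from this class, no correction is applied: the difference at B3LYP-D3(BJ)/def2-SVP is taken over at B3LYP-D3(BJ)/def2-TZVP, and eight times out of ten that misses by 0.8 kcal/mol or less; the lower member stays the lower in 58 of 70 pairs that can be ranked; a difference changes by 0.3 kcal/mol in the median, a reaction energy on its own shifts by 6.1 kcal/mol: at least twice as much; agreement between the two settings is counted; the accuracy of either level is a separate matter.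

Held against that rule, this pair's difference changes by 1.3 kcal/mol, outside the rule's 0.8 kcal/mol; the ranking is the same both times: the 3-cyanophenyl member lies lower at B3LYP-D3(BJ)/def2-SVP and at B3LYP-D3(BJ)/def2-TZVP.

How often such an estimate holds was counted on some computed cases of the class; for further cases it may hold less often.

On the same geometries the more reliable ωB97M-V/def2-TZVP gives reaction energies of -2.4 kcal/mol for the 3-cyanophenyl member and -0.7 kcal/mol for the trifluoroacetyl member.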